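`O=[C:8]1[CH2:2][C@:5](c2ccccc2Cl)(C(F)(F)F)[O:6]1`

Notes for later, lactone losing carbon dioxide. On the ring carbon C5 sit an ortho-chlorophenyl group and a trifluoromethyl group, and C5 bears no hydrogen. Next to C5 stands C2, a plain methylene, and next to C2 stands C8, the carbonyl carbon. The ring oxygen O6 closes the loop from C8 back to C5. The whole reaction as drawn: `O=[C:8]1[CH2:2][C@:5](c2ccccc2Cl)(C(F)(F)F)[O:6]1>>O=[C:8]=[O:6].FC(F)(F)[C:5](c1ccccc1Cl)=[CH2:2]`.

The ring has four members, and it is a lactone. On the right of the arrow the ring is gone: one molecule goes in, and carbon dioxide and an alkene come out. Nothing else appears in the equation, and no hydrogen moves. Bond by bond: C2-C8 breaks, and C5-O6 breaks. C2-C5 rises to a double bond, and O6-C8 rises to a double bond. So every bond of the ring changes in this one step. The carbonyl oxygen keeps its double bond to C8, which leaves C8 with a double bond to each of two oxygens, and that is the carbon dioxide. The alkene has C2 as its methylene end, while C5 keeps the aryl group and the trifluoromethyl group. The chlorine stays on the aryl ring. C5 is a stereocentre in the lactone, drawn with a defined configuration, and in the alkene it is no stereocentre. What I want to keep from this step is the size of its barrier.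

Each number in a solvent rests on single points at the gas-phase geometries, in electronic energy at B3LYP-D3(BJ)/def2-SVP, and is set against the gas phase; the barrier is counted from the minimum at the reactant end of the path; up to 0.5 kcal/mol counts as about the same. The calculation gives this step a barrier of 36.4 kcal/mol in the gas phase. C2 and C5 are the two ends of the alkene double bond on the product side. Acetonitrile lowers the barrier by 3.5 kcal/mol in the conductor-like model and lowers it by 2.9 kcal/mol in SMD. O6 and C8 are the atoms that depart with the carbonyl oxygen as carbon dioxide. Toluene lowers the barrier by 1.8 kcal/mol in the conductor-like model and lowers it by 1.4 kcal/mol in SMD. In the conductor-like model the barrier comes out 1.7 kcal/mol lower in acetonitrile than in toluene. The charges are IAO charges. The labelled atoms are the four ring atoms as drawn, namely the methylene carbon C2, the substituted carbon C5, the ring oxygen O6 and the carbonyl carbon C8, and at them C2-C8 and C5-O6 break while C2-C5 and O6-C8 rise to double bonds. At the transition state the labelled atoms bear 0.23 e more charge, signs aside, than at the reactant end of the path. Take 100 steps computed alike whose labelled atoms bear over 0.10 e more charge, signs aside, at the transition state: acetonitrile in the conductor-like model lowers the barrier in 64 of them, leaves it about the same in 20 and raises it in 16; this step is among the 64 with the lower barrier; in SMD acetonitrile lowers this step's barrier. With the geometries unchanged, a better level, ωB97M-V/def2-TZVP, gives this step a gas-phase barrier of 44.8 kcal/mol.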